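Start with the drawing and trust nothing else: `O=C[C:3]1=[CH:7][C@@H:2](c2ccccc2)[S:4](=O)(=O)[CH2:1]1>>O=C[C:3](/[CH:7]=[CH:2]/c1ccccc1)=[CH2:1].O=[S:4]=O`. The ring has five atoms: S4, C1, C3, C7 and C2. C2 carries a phenyl group and a hydrogen. C1 is a bare methylene. C3 bears the aldehyde group and is joined to C7 by the ring's double bond. S4 carries two oxygens and sits between C1 and C2. On the right of the arrow S4 stands apart with its two oxygens, C3 has a double bond to C1, and C7 has one to C2. So C2-S4 and C1-S4 are the two bonds that must break. C3-C1 and C2-C7 each rise to a double bond, and C7-C3 drops to a single bond. The step drawn here, read from left to right, is a cheletropic loss of sulfur dioxide from a 3-sulfolene to a diene.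

What should one expect from these structures alone? The forecaster reasoned that both bonds would break in a single event with no intermediate. It thought the path would run through one transition state in one continuous stage. The forecaster expected C2-S4 to change earlier along the path than C1-S4, since the phenyl group on C2 should stabilise a lengthening bond and C1 would have no such help. The forecaster thought that the aldehyde on C3 and the conjugation developing at C2 would lower the barrier somewhat. It reasoned that a roughly thermoneutral or mildly uphill reaction would place the transition state near the middle of the path.

Each of these claims needs checking against the calculation. Unless something else is named, an energy here is an electronic energy at B3LYP-D3(BJ)/def2-SVP in the gas phase, and a barrier is counted from the minimum at the reactant end of the path. By bond order is meant the Wiberg bond order in the IAO basis.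

Which lengths do C2-S4 and C1-S4 reach along the path? 50% into the stretch of the path in which the bonds change, the electronic energy at B3LYP-D3(BJ)/def2-SVP in the gas phase stands at 13.3 kcal/mol above the minimum at the reactant end of the path; C2-S4 is 2.47 Å long (bond order 0.26), C1-S4 is 2.09 Å long (0.50). And where does the transition state lie? The transition state comes at 51% of the stretch of the path in which the bonds change. The blind forecast that the transition state would be central holds: judged by how far the bond changes have come, the transition state is central.

How high is the pass? The calculation finds a barrier of 13.3 kcal/mol in electronic energy above the minimum at the reactant end of the path at B3LYP-D3(BJ)/def2-SVP in the gas phase. Beside it stands a barrier of 27.1 kcal/mol in electronic energy above the minimum at the reactant end of the path at ωB97M-V/def2-TZVP//B3LYP-D3(BJ)/def2-SVP in the gas phase. On that height, the blind forecast of 30.0 kcal/mol for the barrier in electronic energy above the minimum at the reactant end of the path at B3LYP-D3(BJ)/def2-SVP in the gas phase lies 16.7 kcal/mol over the calculated value.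

Do the two carbon-sulfur bonds change together or one after the other? C2-S4 reaches half of its change at 41% of the stretch of the path in which the bonds change; C1-S4 reaches half of its change at 58% of that stretch. The blind forecast that C2-S4 would change before C1-S4 along the path has the numbers leaning in its favour: they put C2-S4 ahead, though not by enough on every measure for a firm call.

And the shape of the path? The forecast that the path would run in one stage holds: the path has a single stage.

A sceptic still asks what is left of C2-S4 and C1-S4 at the far edge of the stretch. 100% into the stretch of the path in which the bonds change, the electronic energy at B3LYP-D3(BJ)/def2-SVP in the gas phase stands at 2.1 kcal/mol above the minimum at the reactant end of the path; C2-S4 is 2.92 Å long (bond order 0.04), C1-S4 is 2.88 Å long (0.06). At 100% of that stretch the path is not yet at its end: the energy there lies 6.9 kcal/mol above the minimum at the product end of the path. The step has a reaction energy in electronic energy between the minima at the two ends of the path at B3LYP-D3(BJ)/def2-SVP in the gas phase that comes to -4.8 kcal/mol. On the same geometries the more reliable ωB97M-V/def2-TZVP gives this step a reaction energy of +7.2 kcal/mol. In electronic energy the step is therefore uphill, not downhill.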